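`Fc1ccc([C@@H:3]2[CH2:5][CH:9]=[N:2]2)cc1>>Fc1ccc(/[CH:3]=[N:2]/[CH:9]=[CH2:5])cc1`

`FC(F)(F)O[C@@H:3]1[CH2:5][CH:9]=[N:2]1>>FC(F)(F)O/[CH:3]=[N:2]/[CH:9]=[CH2:5]`

The pair shown is made of two reactions of a single class: each time, from left to right as drawn, a four-electron ring opening of a 1-azetine.

The 4-fluorophenyl member and the trifluoromethoxy member share one core: a four-membered ring holding one nitrogen on the left-hand side, and an open chain of four atoms on the right-hand side. In the ring, N2 carries a double bond to C9, C9 a single bond to the methylene carbon C5, C5 a single bond to C3, and C3 a single bond back to N2. In the chain, read from the substituted end, C3 is double-bonded to N2, N2 is single-bonded to C9, and C9 is double-bonded to C5, which is now the chain's end. Between the two sides, C5-C3 breaks, N2-C3 rises to a double bond, C5-C9 rises to a double bond, and C9-N2 drops to a single bond. The one group that is changed sits on C3: a 4-fluorophenyl ring, bound through a ring carbon, in the 4-fluorophenyl member, and a trifluoromethoxy group, bound through its oxygen, in the trifluoromethoxy member. On both sides of both reactions that group stands directly on an atom whose bonds change: on the left on the ring carbon C3, on the right on the chain-end carbon C3, next to N2.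

Neither the kind of energy nor the medium changes: each number is an electronic reaction energy in the gas phase; two reaction energies within 1.0 kcal/mol of each other are too close to call; otherwise the more negative one is named as the lower; a reaction energy is, for both members, the difference between the reactant and the product, each at its lowest located minimum, left-hand side subtracted from right-hand side; structures are not part of the comparison: reactants and products are those optimised at B3LYP-D3(BJ)/def2-SVP for both levels.

Taken at M06-2X/def2-TZVP, the reaction energy is -12.0 kcal/mol in the 4-fluorophenyl member's case and -10.4 kcal/mol in the trifluoromethoxy member's; the two differ by 1.6 kcal/mol, with the 4-fluorophenyl member the lower.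

For the reaction energy at ωB97M-V/def2-TZVP the calculation returns -9.6 kcal/mol for the 4-fluorophenyl member and -8.2 kcal/mol for the trifluoromethoxy member; the two differ by 1.4 kcal/mol, with the 4-fluorophenyl member the lower.

The difference, the trifluoromethoxy member's reaction energy less the 4-fluorophenyl member's, is itself a reaction energy: that of a formal exchange, the trifluoromethoxy member's reaction run forwards and the 4-fluorophenyl member's run backwards.

Putting ωB97M-V/def2-TZVP in place of M06-2X/def2-TZVP shifts the 4-fluorophenyl member's reaction energy by +2.4 kcal/mol and the trifluoromethoxy member's by +2.2 kcal/mol; the difference reads +1.6 kcal/mol at M06-2X/def2-TZVP and +1.4 kcal/mol at ωB97M-V/def2-TZVP and so changes by 0.2 kcal/mol.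

In this class, where 399 pairs of 336 reactions are counted, the median sizes are 2.1 kcal/mol for the shift of a reaction energy and 0.2 kcal/mol for the change of a difference; in eight pairs out of ten the change stays at 0.6 kcal/mol or less; a lower member can be named at M06-2X/def2-TZVP in 296 pairs: at ωB97M-V/def2-TZVP the same member is lower in 273, the other in none, and the call is too close in 23; the pairs counted for the class include this pair.

On a further pair from this class, take the difference as it stands at M06-2X/def2-TZVP and use that value at ωB97M-V/def2-TZVP: eight pairs out of ten stay within 0.6 kcal/mol; the lower member stays the lower in 273 of 296 pairs that can be ranked; one reaction energy alone shifts by 2.1 kcal/mol in the median, at least double the 0.2 kcal/mol of a difference; the counts compare one setting with the other and give no verdict on either level.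

For this pair the rule is off by 0.2 kcal/mol, a miss within the 0.6 kcal/mol that covers eight pairs in ten; the ranking is the same both times: the 4-fluorophenyl member lies lower at M06-2X/def2-TZVP and at ωB97M-V/def2-TZVP.

How often such an estimate holds was counted on some computed cases of the class; for further cases it may hold less often.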